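Student: How high is the barrier for this fragmentation, and what does its transition state look like if I have only the drawings to go by?

Let us begin with what a forecaster could see and what was hidden. Visible were the reactant `C=[CH:1][N:7](N)[NH:9][N:8]=O`, the two products `C=[CH:1][N:8]=O` and `[H]/[N:9]=[N:7]/N`, and the list of bonds that change. Hidden was every number of the calculation. Reading the drawings yourself, you find that C1 is bonded to N7, N7 to N9, and N9 to N8. C1-N8 forms, N7-C1 breaks, and N9-N8 breaks. The four reacting atoms make a ring of four at the transition state, and two molecules stand on the product side.

Now the reasoning from the drawings alone. The forecaster reasoned that a shift across a ring of four atoms is intrinsically costly, because the forming and breaking bonds would be stretched and poorly aligned. It thought that the lone pairs on N7 and N9 could feed the developing double bond between them. The forecaster held that the nitrogen-nitrogen bond to a nitroso group is weak, and that this should ease the climb. The amino group on N7 and the vinyl group at C1 were expected to give further help, yet the forecaster expected the barrier to remain costly. For the geometry, the forecaster pictured N7-C1 as stretched though still present. It reasoned that C1-N8 would be the longer of the two, since bond formation to carbon was expected to be slow to develop. The forecaster judged that the new double bond would roughly pay for the sigma bond lost, so it expected a central transition state.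

Next, what the calculation gives, geometry to begin with. The saddle point shows C1-N8 at 1.89 Å and N7-C1 at 1.76 Å and N9-N8 at 1.89 Å at the transition state. For the electronic picture a convention is needed: charges are IAO charges and bond orders are Wiberg bond orders in the IAO basis, at B3LYP-D3(BJ)/def2-SVP on the data set's geometries. On how far each bond has come: C1-N8 has made 42% of its change in bond order at the transition state, and N7-C1 has made 46% of its change in bond order. For the third bond, N9-N8 has made 60% of its change in bond order. Over the set, on average the three forming and breaking bonds stand at 49% of their change in bond order. The calculation also gives a bond order of 1.22 for N7-N9.

Now the energies, and a word on how they are quoted: unless something else is named, an energy here is an electronic energy at B3LYP-D3/TZVP in the gas phase, and a barrier is counted from the reactant as the data set optimised it on its own. The energies are the RGD1 data set's own, at B3LYP-D3/TZVP; the set assigned the saddle point to this reaction with a trained classifier and reports no path followed from it at a DFT level; bond orders and charges are ours, at B3LYP-D3(BJ)/def2-SVP on the data set's geometries. The calculation gives a 61.2 kcal/mol barrier in electronic energy at B3LYP-D3/TZVP in the gas phase (above the reactant as the data set optimised it on its own). Between the two sides it gives a reaction energy of 13.7 kcal/mol in electronic energy at B3LYP-D3/TZVP in the gas phase (between the molecules of the two sides, each as the data set optimised it on its own). At this level the calculation puts the separate products further uphill than implied by the guess that the new double bond would roughly pay for the sigma bond lost. For the way back it gives a reverse barrier of 47.6 kcal/mol in electronic energy at B3LYP-D3/TZVP in the gas phase (above the separate products, each as the data set optimised it on its own).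

That leaves the guesses, item by item. On the height of the climb: the blind forecast of 38.0 kcal/mol for the barrier in electronic energy at B3LYP-D3/TZVP in the gas phase (above the reactant as the data set optimised it on its own) came out 23.2 kcal/mol too low. On the forming bond: the blind forecast of 2.10 Å for C1-N8 at the transition state came out 0.21 Å too long. On the breaking bond to carbon: the forecast of 1.98 Å for N7-C1 came out 0.22 Å too long. On where the saddle point stands between the two sides: the blind forecast that the transition state would be central holds: the saddle point is central.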